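What could the forecaster see, and what was hidden from it? It had the two drawn structures, the list of changing bonds, the method and the medium; it had no number from the calculation. The reactant is `C[C@@H]1C[CH2:9]/[C:8]1=[N:7]\[H]`, a ring of four carbon atoms with an imine nitrogen outside the ring. The product is `C[C@H](C[CH3:9])[C:8]#[N:7]`, an open chain that carries a cyano group. Between the two drawings C9-C8 breaks, N7-H7 breaks and C9-H7 forms. The reacting atoms H7, N7, C8 and C9 make a ring of four atoms at the transition state.

What has to be known before a barrier can be named? The forecaster reasoned that a hydrogen handed over within four atoms should be costly. It thought that the overlap near the middle carbon would be poor. It also reasoned that opening the small ring and making the cyano group should put the product below the reactant, and that this should take something off the barrier. The forecaster judged that C9 would offer no special support to negative charge building up on it, so the barrier was expected to stay large. For the geometry, the forecaster pictured the hydrogen roughly between nitrogen and carbon, with N7-H7 expected to be stretched and C9-H7 expected to be still long. Weighing an energy-releasing step against a demanding shape, the forecaster concluded that the transition state would be central.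

Which distances answer the question of geometry? The calculation gives an N7-H7 distance of 1.02 Å in the reactant as the data set optimised it and a C9-C8 distance of 1.52 Å. At the saddle point it finds C9-C8 at 1.96 Å and N7-H7 at 1.34 Å and C9-H7 at 1.65 Å at the transition state. For C9-H7 the calculation gives a C9-H7 distance of 1.09 Å in the product as the data set optimised it.

Distances alone do not say how much bond remains, and a definition is needed here: the charges are IAO charges and the bond orders are of Wiberg's kind, in the IAO basis, at B3LYP-D3(BJ)/def2-SVP on the data set's geometries. By that measure the calculation gives C9-C8 with a bond order of 0.36 at the transition state, N7-H7 with a bond order of 0.27 and C9-H7 with a bond order of 0.17. The fourth bond of the ring shows up as C8-N7 with a bond order of 2.17. On how much of each change is made: C9-C8 has made 63% of its change in bond order, and N7-H7 has made 70% of its change in bond order. For the new bond to hydrogen, C9-H7 has made 17% of its change in bond order. On the two bonds at C9: C9-C8 is further along than C9-H7 at the transition state. On the two bonds at H7: N7-H7 is further along than C9-H7 at the transition state. On the average, the three forming and breaking bonds have made 50% of their change in bond order on average at the transition state.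

Where does the charge sit? For the carbon that receives the hydrogen the calculation gives a charge of -0.30 e on C9 in the reactant as the data set optimised it and a charge of -0.47 e on C9 at the transition state. For the hydrogen itself it gives a charge of 0.23 e on H7 in the reactant as the data set optimised it and a charge of 0.38 e on H7 at the transition state.

How high is the saddle point? A convention comes before any such number: unless something else is named, an energy here is an electronic energy with zero-point energy at ωB97X-D3/def2-TZVP in the gas phase, and a barrier is counted from the reactant as the data set optimised it. The saddle point and the energies at ωB97X-D3/def2-TZVP come from the data set of Grambow, Pattanaik and Green, which checked that the motion of the imaginary mode fits the bonds that change and reports no path followed down from the saddle point; ours, on the data set's geometries, are the bond orders, the charges and any energy named at B3LYP-D3(BJ)/def2-SVP. The data set lists this step in the opposite direction: the side told here as the reactant is the one that it lists as the product, and the barrier told here is counted from the data set's own energies of the saddle point and of that side. The calculation gives a barrier of 81.0 kcal/mol in electronic energy with zero-point energy at ωB97X-D3/def2-TZVP in the gas phase (above the reactant as the data set optimised it). For the two sides it gives a reaction energy in electronic energy with zero-point energy at ωB97X-D3/def2-TZVP in the gas phase (between the two sides as the data set optimised them) that comes to -19.3 kcal/mol. For the way back it gives a 100.2 kcal/mol reverse barrier in electronic energy with zero-point energy at ωB97X-D3/def2-TZVP in the gas phase (above the product as the data set optimised it).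

Now the verdicts, item by item. On the bond from nitrogen to hydrogen: the blind forecast of 1.30 Å for N7-H7 at the transition state was 0.04 Å too short, which counts as a hit. On the bond from carbon to hydrogen: the forecast of 1.50 Å for C9-H7 was 0.15 Å too short, which counts as a hit. On the look of the saddle point: the blind forecast that the transition state would be central holds: this is a central transition state. On the barrier: the blind forecast of 55.0 kcal/mol for the barrier in electronic energy with zero-point energy at ωB97X-D3/def2-TZVP in the gas phase (above the reactant as the data set optimised it) was 26.0 kcal/mol too low.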